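Can you take me through this step, `CC[S@:4](=O)[O:3][CH2:9][C:7]#[C:2]c1ccc(C)cc1>>CC[S:4](=O)(=[O:3])[C:2](c1ccc(C)cc1)=[C:7]=[CH2:9]`?

Gladly, and we start with the drawing. On the left, S4 carries an ethyl group, a doubly bonded oxygen and O3. O3 links S4 to the methylene carbon C9. C9 is bonded to C7, C7 is joined by a triple bond to C2, and C2 bears a tolyl ring. On the right, the ethyl group and both oxygens are still on S4, S4 is now bonded to C2, and the chain C2, C7, C9 has two double bonds in a row.

As drawn, from left to right, this step is a [2,3] rearrangement of a propargyl sulfinate to an allenyl sulfone.

Compare the two sides, then, and C2-S4 forms while C9-O3 breaks. Along the way C7-C9 gains double-bond character and O3-S4 rises to a double bond. That leaves several things open. What does the saddle point look like? How far has each of the two bonds come there? Which one moves first?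

To answer in numbers we need one convention: charges are IAO charges and bond orders are Wiberg bond orders in the IAO basis, at B3LYP-D3(BJ)/def2-SVP.

The saddle point has a single imaginary frequency of 177i cm-1, and its reacting atoms form a ring of five atoms. Its two bonds in question show lengths of 1.97 Å for C2-S4 and 1.61 Å for C9-O3 at the transition state. For comparison, the reactant has C9-O3 measuring 1.43 Å at the reactant end of the path, and the product has C2-S4 measuring 1.83 Å at the product end of the path.

Now for progress along the path. C2-S4 has covered 82% of the way to its product bond order at the transition state, while C9-O3 has covered 26% of the way to its product bond order. At the transition state, C9-O3 is less advanced than C2-S4, and along the path C2-S4 changes before C9-O3. Does that split the step into separate events? In the calculation, the path has a single stage. Across the pair, the two forming and breaking bonds have made 54% of their change in bond order on average at the transition state, and the structure has a synchronicity of 0.48 at the transition state. Where does it lie between the two ends? Here the saddle point is central.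

What about the chain and the link between sulfur and oxygen at this point? The saddle point has a bond order of 1.99 for C2-C7 at the transition state, a bond order of 1.22 for C7-C9 and a bond order of 0.87 for O3-S4.

Does charge shift between S4 and C2 on the way up? The reactant has 1.22 e on S4 at the reactant end of the path and -0.04 e on C2. The saddle point has 1.63 e on S4 at the transition state and -0.19 e on C2.

That leaves the energy. For this part, unless the sentence names something else, read every energy as electronic energy at ωB97M-V/def2-TZVP on geometries from B3LYP-D3(BJ)/def2-SVP in the gas phase and every barrier as measured from the minimum at the reactant end of the path. How high is the climb? The calculation puts it at a 27.3 kcal/mol barrier above the minimum at the reactant end of the path, in electronic energy at ωB97M-V/def2-TZVP//B3LYP-D3(BJ)/def2-SVP in the gas phase.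

And where does the step end? The computed path closes with a -12.2 kcal/mol reaction energy between the minima at the two ends of the path, in electronic energy at ωB97M-V/def2-TZVP//B3LYP-D3(BJ)/def2-SVP in the gas phase.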